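`C/[C:8]([CH3:7])=[C:6](\C)[C:1](c1c(F)c(F)c(F)c(F)c1F)=[O:2]`

Let us start with what the drawing gives us. C1 carries the carbonyl oxygen O2 and a pentafluorophenyl ring. Next to it, C6 bears a methyl group and is double-bonded to C8. C8 bears a second methyl group and the methyl carbon C7, and C7 holds the hydrogen H7 that we care about. Here is the step as drawn: `C/[C:8]([CH3:7])=[C:6](\C)[C:1](c1c(F)c(F)c(F)c(F)c1F)=[O:2]>>C[C:8](=[CH2:7])/[C:6](C)=[C:1](/c1c(F)c(F)c(F)c(F)c1F)[OH:2]`. As drawn, from left to right, this step is a [1,5] sigmatropic shift of hydrogen from a methyl group, cis to the carbonyl group, to the oxygen of an enone or enal, giving a dienol.

On the board we mark the changes. H7-O2 forms and H7-C7 breaks. C7-C8 rises to a double bond and C8-C6 drops to a single bond. C6-C1 rises to a double bond and C1-O2 drops to a single bond.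

From the structures alone, one would expect a hydrogen moving as a roughly neutral atom within one cyclic array, with the double bonds shifting in concert. Both bond changes were expected to pass over a single saddle with no intermediate. The forecaster reasoned that the enol should lie uphill of the ketone, so the transition state should resemble the product and come late. It argued that the hydrogen should already be mostly transferred to oxygen there. Breaking of H7-C7 was expected to set in first, with H7-O2 forming slightly behind. The forecaster thought that the strength of the carbon-hydrogen bond should make the barrier costly.

Now we walk along the path with the marker in hand. Here the level is B3LYP-D3(BJ)/def2-SVP in the gas phase, energies are told in electronic energy and a barrier is measured from the minimum at the reactant end of the path, save where something else is named. Bond orders are Wiberg bond orders in the IAO basis. We look at H7 between C7 and O2: once 25% of the stretch of the path in which the bonds change lies behind, the electronic energy at B3LYP-D3(BJ)/def2-SVP in the gas phase has come to 17.3 kcal/mol above the minimum at the reactant end of the path; H7-O2 measures 1.55 Å (bond order 0.14), H7-C7 measures 1.14 Å (0.76).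

Where does the transition state lie? The transition state lies at 44% of the stretch of the path in which the bonds change. On its character, the blind forecast that the transition state would be late does not hold: judged by how far the bond changes have come at the transition state, 53% on average (under 40% early, over 60% late), the transition state is central; the per cent of the stretch says where it lies on the way, which is another measure.

And the sequence of H7-C7 and H7-O2? The blind forecast that H7-C7 would change before H7-O2 along the path stays open: the calculation does not settle it. The forecast that the path would run in one stage holds: along the path the bonds change in one stage.

How high is the saddle on the energy scale? The calculation gives a barrier of 29.0 kcal/mol at ωB97M-V/def2-TZVP//B3LYP-D3(BJ)/def2-SVP in the gas phase, in electronic energy, above the minimum at the reactant end of the path. On the path itself we have a barrier of 26.0 kcal/mol at B3LYP-D3(BJ)/def2-SVP in the gas phase, in electronic energy, above the minimum at the reactant end of the path. The blind forecast of 40.0 kcal/mol for the barrier in electronic energy above the minimum at the reactant end of the path at B3LYP-D3(BJ)/def2-SVP in the gas phase proved 14.0 kcal/mol too high.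

We return to H7-O2 and H7-C7 once more: once 49% of the stretch of the path in which the bonds change lies behind, the electronic energy at B3LYP-D3(BJ)/def2-SVP in the gas phase has come to 24.6 kcal/mol above the minimum at the reactant end of the path; H7-O2 measures 1.15 Å (bond order 0.53), H7-C7 measures 1.47 Å (0.31). The path goes on beyond the point at 49% of that stretch: the energy there is still 15.5 kcal/mol above the minimum at the product end of the path. For the whole step we get a reaction energy of 9.1 kcal/mol at B3LYP-D3(BJ)/def2-SVP in the gas phase, in electronic energy, between the minima at the two ends of the path.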